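On seeing `F[C:2][F:9].CC[C:3]#[C:6]F>>CC[C:3]1=[C:6](F)[C:2]1(F)[F:9]`, the forecaster thought of the two fluorines on C2. It reasoned that their lone pairs would feed the empty p orbital of that carbon and leave it a tame electrophile. The step drawn here, read from left to right, is an addition of a singlet carbene to an alkyne (a cyclopropene forms). Partner A is `F[C:2][F:9]`, which bears C2 and F9, and partner B is `CC[C:3]#[C:6]F`, which bears C3 and C6. Two bonds form, C2-C3 and C2-C6. The product has a three-membered ring, with the ethyl group still on C3 and a fluorine still on C6.

The forecaster reasoned that a carbene calmed in this way would be slow to attack a pi bond. It argued that a triple bond would hold its pi electrons tightly. The forecaster thought that the tight ring of the product would make the step harder. The forecaster expected a barrier clearly above the complex.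

The approach was pictured next. The forecaster reasoned that the filled lone pair of C2 would aim at one carbon of the triple bond and that its empty p orbital would take in electrons from the pi bond. The forecaster expected both new bonds to be still long at the saddle point. It concluded that the transition state would be early. The forecaster reasoned that the ethyl group would make C3 the more nucleophilic end (probably a mistake about that group, since an alkyl group pushes pi electrons toward the far carbon), and that C2 should stand closer to C3 than to C6. On the same reasoning, the fluorine on C6 should donate as well, which would keep that difference moderate, though in fact its donation probably enriches C3 rather than C6.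

Now to the calculation. Unless something else is named, an energy here is an electronic energy at ωB97M-V/def2-TZVP on geometries from B3LYP-D3(BJ)/def2-SVP in the gas phase and a barrier is counted from the complex of the two partners. The orbitals of the two partners come in here: partner B offers the HOMO of partner B at -7.2 eV at B3LYP-D3(BJ)/def2-SVP, and partner A offers the LUMO of partner A at -2.4 eV at B3LYP-D3(BJ)/def2-SVP. The gap from the HOMO of partner B to the LUMO of partner A at B3LYP-D3(BJ)/def2-SVP, 4.9 eV, is smaller than the gap from the HOMO of partner A to the LUMO of partner B at B3LYP-D3(BJ)/def2-SVP, 9.5 eV.

Then comes the price of bending the two molecules toward each other. The electronic distortion energy of partner A at B3LYP-D3(BJ)/def2-SVP in the gas phase, 0.4 kcal/mol, is smaller than that of partner B, 3.3 kcal/mol. Against that price stands an electronic interaction energy of -5.3 kcal/mol between the two distorted partners at the transition state at B3LYP-D3(BJ)/def2-SVP in the gas phase.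

How high is the climb? The barrier in electronic energy above the complex of the two partners in the gas phase, always with the saddle point and the minima on both sides as optimised at B3LYP-D3(BJ)/def2-SVP, comes to 2.8 kcal/mol at B3LYP-D3(BJ)/def2-SVP, 2.8 kcal/mol at B3LYP/6-31G(d), 2.2 kcal/mol at B3LYP-D3(BJ)/6-31G(d), 5.6 kcal/mol at ωB97X-D/def2-TZVP and 5.6 kcal/mol at ωB97M-V/def2-TZVP. The blind forecast of 12.0 kcal/mol for the barrier in electronic energy above the complex of the two partners at ωB97M-V/def2-TZVP//B3LYP-D3(BJ)/def2-SVP in the gas phase turned out 6.4 kcal/mol too high. Over the whole step the calculation reports a reaction energy of -57.7 kcal/mol in electronic energy between the minima at the two ends of the path at ωB97M-V/def2-TZVP//B3LYP-D3(BJ)/def2-SVP in the gas phase.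

Next, the geometry of the saddle point. The optimised structure has a C2-C3 distance of 2.63 Å at the transition state. The forecast of 2.22 Å for C2-C3 turned out 0.41 Å too short. The second new bond comes out with a C2-C6 distance of 2.18 Å. The forecast of 2.50 Å for C2-C6 turned out 0.32 Å too long. Side by side, C2-C3 at the transition state, 2.63 Å, is longer than C2-C6, 2.18 Å. The finished ring closes with a C2-C3 distance of 1.49 Å at the product end of the path and a C2-C6 distance of 1.44 Å.

That leaves the electrons and the look of the saddle point. By bond order is meant the Wiberg bond order in the IAO basis, by charge the IAO charge, at B3LYP-D3(BJ)/def2-SVP. Between the two molecules, partner B has given up 0.10 e of charge at the transition state, and partner A has taken up 0.10 e of charge at the transition state. The new bonds carry a C2-C3 bond order of 0.20 at the transition state and a C2-C6 bond order of 0.25. The bonds already present carry a C3-C6 bond order of 2.48 and an F9-C2 bond order of 1.09. C2-C3 stands at 19% of its change in bond order, and C2-C6 stands at 23% of its change in bond order. At the transition state, C2-C6 and C2-C3 are about equally far along. The computed structure has a synchronicity of 0.90 at the transition state. The path runs in one stage. On average the two forming bonds stand at 21% of their change in bond order at the transition state. The blind forecast that the transition state would be early holds: the saddle point is early.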